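`N#C[C@@H]1[N:6]2CC[C@H:8]12`
`C1CN2[C@H]1[C@@H:3]2[C:7]#[N:9]`

What can be read off the drawing before any number is asked for? The reactant `N#C[C@H]1[C@H]2CCN21` is a small bicycle. A three-membered ring holding the nitrogen and a four-membered ring holding the same nitrogen share one carbon-nitrogen bond. In the labels of channel 1 that shared bond joins N6 and C8, and C8 bears the hydrogen H8. The other carbon of the three-membered ring is C3 in the labels of channel 2. It bears the cyano group, made of C7 and N9.

Which bonds change in each channel? In channel 2, `C1CN2[C@H]1[C@@H:3]2[C:7]#[N:9]>>C1CN2[C@H]1[C@@H:3]2[N+:9]#[C-:7]`, the bond C7-C3 breaks and N9-C3 forms. The cyano group is bonded through its carbon in the reactant and through its nitrogen in the product `[C-]#[N+][C@H]1[C@H]2CCN21`. In channel 1, `N#C[C@@H]1[N:6]2CC[C@H:8]12>>N#C[C@@H]1[NH+:6]2CC[C-:8]12`, the bond C8-H8 breaks and N6-H8 forms. The product `N#C[C@H]1[C-]2CC[NH+]21` is drawn with a positive formal charge on the nitrogen and a negative one on the neighbouring carbon. The ring skeleton is drawn alike on both sides of both channels.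

What would one say without a calculation? The forecaster reasoned that both products would lie above the reactant, so both barriers should be large. For channel 1 it reasoned that the hydrogen would have to sit in a tight bridging position between carbon and nitrogen. It expected the separated charges of the product, unscreened by any medium, to weigh on the transition state as well. For channel 2 the forecaster pictured a triangular arrangement in which the cyano unit would keep its triple bond and could bridge with both ends. It reasoned that the product of this channel would be a neutral closed-shell isomer. The forecaster expected that channel 2 would have the lower barrier, and it guessed a clear gap between the two.

Before any energy means anything, its convention has to be known: unless something else is named, an energy here is an electronic energy at ωB97X-D3/def2-TZVP in the gas phase, and a barrier is counted from the reactant as the data set optimised it. The energies at ωB97X-D3/def2-TZVP are those of the data set of Grambow, Pattanaik and Green; the set checked for each saddle point that the motion of the imaginary mode fits the bonds that change and reports no path followed down from any of them; bond orders, charges and any energy named at B3LYP-D3(BJ)/def2-SVP are ours, on the data set's geometries. On which barrier lies below the other, the blind forecast that channel 2 would have the lower barrier holds: the barrier in electronic energy at ωB97X-D3/def2-TZVP in the gas phase (above the reactant as the data set optimised it) on channel 2, 60.7 kcal/mol, is lower than that on channel 1, 64.1 kcal/mol. As for the size of the gap, the blind forecast of 12.0 kcal/mol for the gap by which channel 2 would lie below the other, both barriers taken in electronic energy at ωB97X-D3/def2-TZVP in the gas phase (above the reactant as the data set optimised it), came out 8.6 kcal/mol too large.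

How far has each bond changed at the two saddle points? That question needs a measure: by bond order is meant the Wiberg bond order in the IAO basis, by charge the IAO charge, at B3LYP-D3(BJ)/def2-SVP on the data set's geometries. For the cyano shift, N9-C3 has made 38% of its change in bond order at the transition state of channel 2, and C7-C3 has made 43% of its change in bond order. For the hydrogen shift, N6-H8 has made 51% of its change in bond order at the transition state of channel 1, and C8-H8 has made 53% of its change in bond order. On where the saddle points stand between their two sides, the transition state is central in both channels.

Where does the charge sit on the reacting atoms? The three atoms of the cyano shift come out as C7 with a charge of -0.07 e at the transition state of channel 2, C3 with a charge of 0.05 e and N9 with a charge of -0.20 e. The three atoms of the hydrogen shift come out as C8 with a charge of -0.18 e at the transition state of channel 1, H8 with a charge of 0.25 e and N6 with a charge of -0.27 e.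

What do the products themselves have to say? Setting the two product sides next to each other, the reaction energy in electronic energy at ωB97X-D3/def2-TZVP in the gas phase (between the two sides as the data set optimised them) on channel 2, 19.9 kcal/mol, is lower than that on channel 1, 47.5 kcal/mol.

What, then, may be said of the outcome? No winner is named among these channels: the data set holds further channels from this reactant that are not told here. Between the two channels told, the barrier in electronic energy at ωB97X-D3/def2-TZVP in the gas phase (above the reactant as the data set optimised it) of channel 2 lies 3.4 kcal/mol below that of channel 1.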